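The (trimethylsilyl)methyl member is `C[Si](C)(C)C[n:4]1[n:6][c:5](C)[o:1][c:8]1=O>>C[Si](C)(C)C[N-:4][N+:6]#[C:5]C.O=[C:8]=[O:1]`, and the 3-fluorophenyl member is `C[c:5]1[n:6][n:4](-c2cccc(F)c2)[c:8](=O)[o:1]1>>C[C:5]#[N+:6][N-:4]c1cccc(F)c1.O=[C:8]=[O:1]`. Taken from left to right as drawn, the one reaction is a loss of carbon dioxide from a 1,3,4-oxadiazol-2(3H)-one to a nitrile imine and so is the other.

The (trimethylsilyl)methyl member and the 3-fluorophenyl member share one ring and one set of bond changes. On each left-hand side stands a single molecule, a five-membered ring that contains two nitrogens, one ring oxygen and two carbons, one carbon bearing a methyl group and the other an exocyclic carbonyl oxygen. On each right-hand side stand two molecules: carbon dioxide, made of C8, O1 and the carbonyl oxygen, and an open chain in which the methyl-bearing C5 is joined to N6 and N6 to N4. Two bonds of the ring are gone on the right: C5-O1 and N4-C8 break. C5-N6 is drawn as a triple bond on the right-hand side, and C8-O1 rises to a double bond. N6 carries a positive formal charge there and N4 a negative one. The group that is changed is the substituent on N4, which sits directly on an atom whose bonds change, on both sides of each reaction. N4 is bonded to it, N6 and C8 on the left-hand side, and to it and N6 on the right-hand side. In the (trimethylsilyl)methyl member a methylene carbon links the silicon to N4; in the 3-fluorophenyl member a ring carbon is the link, and the fluorine stands meta to that carbon.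

Two reaction energies within 1.0 kcal/mol of each other are too close to call; otherwise the more negative one is named as the lower; the four numbers rest on the structures optimised at B3LYP-D3(BJ)/def2-SVP; neither the kind of energy nor the medium changes: each number is an electronic reaction energy in the gas phase; for both members the reaction energy is taken between the separate, relaxed molecules of the two sides, right-hand side less left-hand side. The reaction energies at B3LYP-D3(BJ)/def2-SVP are 50.4 kcal/mol (the (trimethylsilyl)methyl member) and 44.1 kcal/mol (the 3-fluorophenyl member): the 3-fluorophenyl member is lower in reaction energy by 6.3 kcal/mol. The (trimethylsilyl)methyl member's reaction energy at ωB97M-V/def2-TZVP amounts to 54.5 kcal/mol, the 3-fluorophenyl member's to 48.5 kcal/mol, so that the 3-fluorophenyl member lies 6.0 kcal/mol lower. The difference, the 3-fluorophenyl member's reaction energy less the (trimethylsilyl)methyl member's, is itself a reaction energy: that of a formal exchange, the 3-fluorophenyl member's reaction run forwards and the (trimethylsilyl)methyl member's run backwards. The step from B3LYP-D3(BJ)/def2-SVP to ωB97M-V/def2-TZVP changes the reaction energy of the (trimethylsilyl)methyl member by +4.1 kcal/mol and that of the 3-fluorophenyl member by +4.4 kcal/mol: the difference goes from -6.3 kcal/mol to -6.0 kcal/mol, a change of 0.3 kcal/mol. Within the class (86 counted pairs from 41 reactions), signs aside, the median is 4.2 kcal/mol for a reaction energy's shift and 0.2 kcal/mol for a difference's change, and 0.6 kcal/mol bounds the change in eight pairs out of ten; for the 49 pairs that can be ranked at B3LYP-D3(BJ)/def2-SVP, the ranking at ωB97M-V/def2-TZVP is the same in 49, reversed in none and too close to call in none; this pair was itself counted. Given a further pair from this class, the difference at ωB97M-V/def2-TZVP can be put equal to the one at B3LYP-D3(BJ)/def2-SVP, a rule that is off by 0.6 kcal/mol or less eight times out of ten; in 49 of the 49 ranked pairs the lower member stays the same; one reaction energy alone shifts by 4.2 kcal/mol in the median, at least double the 0.2 kcal/mol of a difference; whether either level is right in itself, these counts do not say. In this pair the difference changes by 0.3 kcal/mol, within the rule's 0.6 kcal/mol; and the 3-fluorophenyl member keeps the lower reaction energy from B3LYP-D3(BJ)/def2-SVP to ωB97M-V/def2-TZVP.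

How often such an estimate holds was counted on some computed cases of the class; for further cases it may hold less often.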